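`C[C:4]#[N+:5][CH2-:9].Fc1ccc([C:8]#[CH:2])cc1>>C[C:4]1=[N:5][CH2:9][C:8](c2ccc(F)cc2)=[CH:2]1`

`C[C:4]#[N+:5][CH2-:9].CS[C:8]#[CH:2]>>CS[C:8]1=[CH:2][C:4](C)=[N:5][CH2:9]1`

The two reactions shown share their class: either one, taken from left to right as drawn, is a 1,3-dipolar cycloaddition of a nitrile ylide to an alkyne.

Single change between the two drawings: the group on C8. The 4-fluorophenyl member has a benzene ring there, joined through a ring carbon, with fluorine para to that carbon; the methylthio member has a sulfur there, and the sulfur carries a methyl group. Left-hand side, both members: the same nitrile ylide, a chain of C4, N5 and C9, with a methyl group on C4, a carbon-nitrogen triple bond in the chain, a formal plus on N5 and a formal minus on the methylene carbon C9. Beside it stands a terminal alkyne, C8 triple-bonded to C2, with a hydrogen on C2. Right-hand side, both members: one neutral five-membered ring of C4, N5, C9, C8 and C2. New in the ring are two bonds, C4-C2 and C9-C8. Nothing breaks outright, but both triple bonds are gone: C2-C8 is a double bond on the right, and the carbon-nitrogen bond is double as well. The formal charges are gone too. The changed group sits on C8 on both sides, directly on an atom whose bonds change; on the right that atom is the ring carbon bonded to C9 and C2.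

What is compared throughout is the electronic reaction energy in the gas phase; the structures of reactants and products were optimised once, at B3LYP-D3(BJ)/def2-SVP, and both levels use them; reaction energies are ranked with their signs, the more negative being the lower, and not ranked at 1.0 kcal/mol or less apart; for both members the reaction energy is taken between the separate, relaxed molecules of the two sides, right-hand side less left-hand side.

For the reaction energy at B3LYP/def2-SVP the calculation returns -87.7 kcal/mol for the 4-fluorophenyl member and -90.8 kcal/mol for the methylthio member, so that the methylthio member lies 3.1 kcal/mol lower.

The 4-fluorophenyl member's reaction energy at B3LYP-D3(BJ)/def2-SVP amounts to -94.4 kcal/mol, the methylthio member's to -97.4 kcal/mol: a difference of 3.0 kcal/mol, and the methylthio member lies lower.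

The difference, the methylthio member's reaction energy less the 4-fluorophenyl member's, is itself a reaction energy: that of a formal exchange, the methylthio member's reaction run forwards and the 4-fluorophenyl member's run backwards.

Putting B3LYP-D3(BJ)/def2-SVP in place of B3LYP/def2-SVP shifts the 4-fluorophenyl member's reaction energy by -6.7 kcal/mol and the methylthio member's by -6.6 kcal/mol; the difference between the two changes by 0.1 kcal/mol, from -3.1 kcal/mol to -3.0 kcal/mol.

For 330 counted pairs from 305 reactions of the class, by size, reaction energies shift by 7.0 kcal/mol in the median and differences change by 0.7 kcal/mol; eight in ten differences change by no more than 1.4 kcal/mol; 218 pairs can be ranked at B3LYP/def2-SVP, and at B3LYP-D3(BJ)/def2-SVP the ranking is unchanged in 161, reversed in 1 and lost, as too close, in 56; this pair was itself counted for the class.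

For a pair of the class that was not counted, the difference at B3LYP/def2-SVP serves as the estimate at B3LYP-D3(BJ)/def2-SVP, to within 1.4 kcal/mol eight times out of ten; the ranking is kept in 161 of 218 ranked pairs; one reaction energy alone shifts by 7.0 kcal/mol in the median, at least double the 0.7 kcal/mol of a difference; the counts compare one setting with the other and give no verdict on either level.

For this pair the rule is off by 0.1 kcal/mol, a miss within the 1.4 kcal/mol that covers eight pairs in ten; at B3LYP/def2-SVP as at B3LYP-D3(BJ)/def2-SVP, the lower reaction energy belongs to the methylthio member.

How often such an estimate holds was counted on some computed cases of the class; for further cases it may hold less often.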